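The bonds to make and break stand in `C[Si](C)(C)C/[N:8]=[CH:7]/[N:3](C)[C:5](C)=O>>C[Si](C)(C)C[N:8]([C:5](C)=O)/[CH:7]=[N:3]/C`: C5-N8 forms and C5-N3 breaks. As drawn, from left to right, this step is a 1,3-shift of an acyl group between the two nitrogens of an amidine.

Reading the left side as a synthetic chemist does, the reactant is an amidine built around C7, a carbon that bears one hydrogen and stands between N3 and N8. N8 is the doubly bonded nitrogen of the pair. Its other substituent is a trimethylsilylmethyl group: a methylene carbon carrying a silicon with three methyl groups. N3 is the singly bonded nitrogen, and it carries three groups: C7, a methyl group and the acetyl carbon C5. C5 is a carbonyl carbon, with its oxygen, a methyl group and its bond to N3. So the two ends of the amidine are told apart by what they carry, a methyl group on N3 and the silicon-bearing group on N8, with the acetyl group on N3 as the piece that has to change place.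

N3 and N8 are both bonded to C7, so C5 passes from one nitrogen to its neighbour across C7. The amidine frame changes its bonding in the same step: C7-N8 drops to a single bond and N3-C7 rises to a double bond. The acetyl group keeps its oxygen and its methyl group, the bonds to silicon stay untouched, and no hydrogen changes atoms. In the product, `C/[N:3]=[CH:7]/[N:8](C[Si](C)(C)C)[C:5](C)=O`, C5-N8 is the new bond: N8 now bears the acetyl group, and N3, with its methyl group, is the doubly bonded nitrogen.

The geometries come from B3LYP-D3(BJ)/def2-SVP; the barriers, electronic energies in the gas phase, count from the reactant at its lowest located minimum. From B3LYP-D3(BJ)/def2-SVP to ωB97M-V/def2-TZVP this step's barrier goes from 37.6 kcal/mol to 39.2 kcal/mol: by +1.6 kcal/mol. That move has a median of +1.4 kcal/mol in its class (49 steps computed alike) and runs from +0.8 kcal/mol to +2.0 kcal/mol in eight of ten: this step lies inside that span. What to allow for on a next step of this class computed alike: 0.6 kcal/mol around the barrier at B3LYP-D3(BJ)/def2-SVP with the class's median added, as in eight of ten or more of these steps. This step's own sum, 39.0 kcal/mol, misses its barrier at ωB97M-V/def2-TZVP by 0.2 kcal/mol: within the allowance; taken as it is, the barrier at B3LYP-D3(BJ)/def2-SVP misses that at ωB97M-V/def2-TZVP by 1.6 kcal/mol; this step is one of the 49 steps counted.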